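`C/[CH:9]=[C:7](C)\[C:8](C)=[CH:2]\O`

The bonds to be made and broken here are named by the labels C2, C7, C8 and C9 in the reaction `C/[CH:9]=[C:7](C)\[C:8](C)=[CH:2]\O>>C[C@@H:9]1[C:7](C)=[C:8](C)[C@@H:2]1O`. This step is classed by the bonds that change in it: a carbon-carbon bond forms, a carbon-carbon single bond becomes a double bond and two carbon-carbon double bonds become single bonds; the other members are steps that start from one molecule, taken from a public data set and computed anew, that share this pattern. The sorting looks at the changing bonds and at which of them share an atom, at nothing beyond in the molecule; the members hold up to 10 non-hydrogen atoms. One bond has to be made, C2-C9, and none is broken outright. The reactant is an open molecule built on the four-carbon chain C9, C7, C8, C2, drawn as a conjugated diene: C7-C9 and C8-C2 are its two double bonds, and C8-C7 is the single bond between them. It is also an enol: C2, a carbon of the double bond C8-C2, bears a hydroxyl group and one hydrogen. C9, at the other end of the chain, bears a methyl group and one hydrogen. C7 and C8, the two inner carbons, each bear one methyl group. C2-C9 forms between the two chain ends. C8-C2 drops to a single bond, C7-C9 drops to a single bond, and C8-C7 rises to a double bond. The product is a cyclobutene, a four-membered carbon ring closed by the new bond C2-C9, with C8-C7 as its double bond. C2 and C9 are now saturated ring carbons, each drawn as a stereocentre. The two barriers are taken from the minimum at the reactant end of the path; one level serves throughout, B3LYP-D3(BJ)/def2-SVP in the gas phase, for geometries and harmonic frequencies too; in this class one molecule passes through the saddle point. At absolute zero the vibrations still hold energy, the zero-point energy; its change up to the saddle point corrects the electronic barrier. This step has an electronic barrier of 36.1 kcal/mol; with zero-point energy it stands at 35.0 kcal/mol: a correction of -1.1 kcal/mol. 344 steps counted for the class: a median correction of -1.3 kcal/mol, four in five between -1.8 kcal/mol and -0.8 kcal/mol; this step's correction lies inside that range. An estimate for a further step of the class: its electronic barrier with 1.3 kcal/mol taken off, give or take 0.5 kcal/mol; at least four counted steps in five bear that out. Tried on this step: 36.1 kcal/mol with 1.3 kcal/mol taken off comes to 34.8 kcal/mol; the calculation gives 35.0 kcal/mol: 0.2 kcal/mol off, inside the margin.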